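Which bonds are made and lost in the step `CC(C)O[CH2:7][C:6][Cl:3]>>CC(C)O/[CH:7]=[CH:6]/[Cl:3]`, and what sits at its reacting atoms? C7 carries an isopropoxy group through its oxygen, two hydrogens, one of them named H7, and C6; C6 carries Cl3 and C7 and no hydrogen. As drawn, from left to right, this step is a 1,2-shift of hydrogen in a singlet carbene. The reactant `CC(C)O[CH2:7][C:6][Cl:3]` is a chlorocarbene: C6 is the carbene carbon, and C7 is a methylene carbon between the ether oxygen and C6. The product `CC(C)O/[CH:7]=[CH:6]/[Cl:3]` is an enol ether with chlorine on its other alkene carbon. H7 passes from C7 to C6: H7-C6 is the new bond on the product side, and H7-C7 is gone. C7-C6 rises to a double bond. In the product, C7 carries the oxygen and one hydrogen, C6 carries Cl3 and the former H7, and the oxygen and Cl3 are drawn on opposite sides of the double bond. Each reaction energy is taken between the reactant and the product, each at its lowest located minimum; one set of geometries, optimised at B3LYP-D3(BJ)/def2-SVP, serves both levels; the energies are electronic, in the gas phase. From M06-2X/def2-TZVP to ωB97M-V/def2-TZVP this step's reaction energy goes from -62.4 kcal/mol to -59.9 kcal/mol, a shift of +2.5 kcal/mol. Within the class, over 117 counted steps, the same change of level shifts the reaction energy by +2.5 kcal/mol in the median, by +1.8 kcal/mol to +3.1 kcal/mol in eight of ten; this step is among those counted and lies inside that span. For a further step of this class, the estimate of the reaction energy at ωB97M-V/def2-TZVP is the value at M06-2X/def2-TZVP plus 2.5 kcal/mol, usually to within 0.7 kcal/mol, as far as that span reaches from the median; what the margin covers is the shift's spread among the counted steps, not the error of either level. Worked on this step, -62.4 kcal/mol plus 2.5 kcal/mol makes -59.9 kcal/mol: the value at ωB97M-V/def2-TZVP, to the tenth.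

How often such an estimate holds was counted on some computed cases of the class; for further cases it may hold less often.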